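In the reaction as drawn, `C=[C:4]1[O:8][C:1](=O)[C@:9]1(C)C(=O)OCC>>C=[C:4]=[O:8].CCOC(=O)[C:9](C)=[C:1]=O`, the left side shows a four-membered lactone ring with substituents on two of its carbons. C9 carries a methyl group and an ethyl ester group, and it is bonded to the ring carbonyl carbon C1 and to C4. C4 bears the exocyclic methylene and is bonded to O8, and O8 closes the ring at C1. The bonds C9-C4 and C1-O8 break, C9-C1 rises to a double bond, and O8-C4 rises to a double bond.

As drawn, from left to right, this step is a [2+2] cycloreversion of a 4-alkylidene beta-lactone to two ketenes.

From these structures the forecaster reasoned that stretching C9-C4 would place negative charge on C9, shared over the ring carbonyl and the ester group. It reasoned that the positive partner would sit on C4, next to O8 and the methylene. The forecaster thought that stretching C1-O8 first would put charge on the acyl carbon and on oxygen without comparable stabilization. The forecaster concluded that C9-C4 would change before C1-O8, and that the path would run in two stages. It pictured C9-C4 giving way and C1-O8 releasing only then. It judged that the transition state would be central. The forecaster reasoned that breaking two bonds to reach two ketenes would be costly, and it guessed a value for the barrier.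

Energies are given in electronic energy at B3LYP-D3(BJ)/def2-SVP in the gas phase, unless something else is named, and a barrier is counted from the minimum at the reactant end of the path. By bond order is meant the Wiberg bond order in the IAO basis.

Along the path, C9-C4 and C1-O8 are the bonds to watch, and 26% into the stretch of the path in which the bonds change, the electronic energy at B3LYP-D3(BJ)/def2-SVP in the gas phase stands at 29.4 kcal/mol above the minimum at the reactant end of the path; C9-C4 is 1.55 Å long (bond order 0.89), C1-O8 is 1.80 Å long (0.60).

Do these two bonds change together or one after the other? The blind forecast that C9-C4 would change before C1-O8 along the path does not hold: along the path C1-O8 changes before C9-C4. C1-O8 reaches half of its change at 34% of the stretch of the path in which the bonds change, and C9-C4 reaches half of its change at 64% of that stretch.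

Where does the transition state lie? The transition state lies at 59% of that stretch. Looking again at C9-C4 and C1-O8, 59% into the stretch of the path in which the bonds change, the electronic energy at B3LYP-D3(BJ)/def2-SVP in the gas phase stands at 47.2 kcal/mol above the minimum at the reactant end of the path; C9-C4 is 1.78 Å long (bond order 0.57), C1-O8 is 2.28 Å long (0.15). The shape of this transition state is s-trans, with the oxygen of the carbonyl group on C9 on the side of its bond to C9 away from the forming double bond C9-C1.

At the transition state, C1-O8 is further along than C9-C4. The blind forecast that the transition state would be central does not hold: judged by how far the bond changes have come at the transition state, 62% on average (under 40% early, over 60% late), the transition state is late; the per cent of the stretch says where it lies on the way, which is another measure. As for the form of the path as a whole, the blind forecast that the path would run in two stages does not hold: the path runs in one stage.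

How high is the barrier? The calculation gives a barrier of 49.3 kcal/mol in electronic energy above the minimum at the reactant end of the path at ωB97M-V/def2-TZVP//B3LYP-D3(BJ)/def2-SVP in the gas phase. Beside it stands a barrier of 47.2 kcal/mol in electronic energy above the minimum at the reactant end of the path at B3LYP-D3(BJ)/def2-SVP in the gas phase. The blind forecast of 38.0 kcal/mol for the barrier in electronic energy above the minimum at the reactant end of the path at B3LYP-D3(BJ)/def2-SVP in the gas phase was 9.2 kcal/mol too low.

The point at 59% of the stretch of the path in which the bonds change is not the path's end: its energy stands 32.3 kcal/mol above the minimum at the product end of the path. The step carries a reaction energy of 14.9 kcal/mol in electronic energy between the minima at the two ends of the path at B3LYP-D3(BJ)/def2-SVP in the gas phase.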